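How high is the barrier of the step `C[CH2:6][OH:5].C[C@H](C1CCC1)[CH:3]=[O:1]>>C[CH:6]=[O:5].C[C@H](C1CCC1)[CH2:3][OH:1]`, and how far does that number differ from one level of theory to another?

Two bonds have to form, H6-C3 and H5-O1, and two have to break, H6-C6 and O5-H5. The step drawn here, read from left to right, is an uncatalysed transfer of two hydrogens from an alcohol to a carbonyl group. Read from the drawing, H6 passes from C6 to C3, and H5 passes from O5 to O1. C6-O5 rises to a double bond, and C3-O1 drops to a single bond. Each side of the equation holds one alcohol and one carbonyl compound, with the two carbon skeletons in swapped roles. The four-membered ring and the carbon bearing the methyl group stand outside these changes.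

What does the exchange cost where the saddle point was located, and what reaction energy goes with it? What do the other levels give for the same structures? The saddle point and the minima on both sides were optimised at B3LYP-D3(BJ)/def2-SVP, and every other level below is a single point on those structures.

Unless something else is named, an energy here is an electronic energy at B3LYP-D3(BJ)/def2-SVP in the gas phase and a barrier is counted from the separated molecules. The optimisation itself yields a 19.1 kcal/mol barrier at B3LYP-D3(BJ)/def2-SVP in the gas phase, in electronic energy, above the separated molecules. Beside it stands a -0.5 kcal/mol reaction energy at B3LYP-D3(BJ)/def2-SVP in the gas phase, in electronic energy, between the separate, relaxed molecules of the two sides.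

The single points open with the basis set of the optimisation retained, where the calculation gives a 23.9 kcal/mol barrier at B3LYP/def2-SVP//B3LYP-D3(BJ)/def2-SVP in the gas phase, in electronic energy, above the separated molecules. The same single points yield a 0.0 kcal/mol reaction energy at B3LYP/def2-SVP//B3LYP-D3(BJ)/def2-SVP in the gas phase, in electronic energy, between the separate, relaxed molecules of the two sides. In electronic energy in the gas phase, the change from B3LYP-D3(BJ)/def2-SVP to B3LYP/def2-SVP//B3LYP-D3(BJ)/def2-SVP raises the barrier, counted from the separated molecules, by 4.8 kcal/mol.

Exchanging the basis set of the optimisation leads to a 22.1 kcal/mol barrier at B3LYP-D3(BJ)/6-31G(d)//B3LYP-D3(BJ)/def2-SVP in the gas phase, in electronic energy, above the separated molecules. With it comes a -0.2 kcal/mol reaction energy at B3LYP-D3(BJ)/6-31G(d)//B3LYP-D3(BJ)/def2-SVP in the gas phase, in electronic energy, between the separate, relaxed molecules of the two sides. In electronic energy in the gas phase, the change from B3LYP-D3(BJ)/def2-SVP to B3LYP-D3(BJ)/6-31G(d)//B3LYP-D3(BJ)/def2-SVP raises the barrier, counted from the separated molecules, by 3.0 kcal/mol.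

A different functional enters now, with two basis sets in turn. With the first of them the saddle point carries a 26.7 kcal/mol barrier at M06-2X/6-311+G(d,p)//B3LYP-D3(BJ)/def2-SVP in the gas phase, in electronic energy, above the separated molecules. Alongside comes a -0.2 kcal/mol reaction energy at M06-2X/6-311+G(d,p)//B3LYP-D3(BJ)/def2-SVP in the gas phase, in electronic energy, between the separate, relaxed molecules of the two sides. In electronic energy in the gas phase, the change from B3LYP-D3(BJ)/def2-SVP to M06-2X/6-311+G(d,p)//B3LYP-D3(BJ)/def2-SVP raises the barrier, counted from the separated molecules, by 7.6 kcal/mol. The second basis set brings a 26.1 kcal/mol barrier at M06-2X/def2-TZVP//B3LYP-D3(BJ)/def2-SVP in the gas phase, in electronic energy, above the separated molecules. For the two sides it yields a -0.3 kcal/mol reaction energy at M06-2X/def2-TZVP//B3LYP-D3(BJ)/def2-SVP in the gas phase, in electronic energy, between the separate, relaxed molecules of the two sides. In electronic energy in the gas phase, the change from B3LYP-D3(BJ)/def2-SVP to M06-2X/def2-TZVP//B3LYP-D3(BJ)/def2-SVP raises the barrier, counted from the separated molecules, by 7.0 kcal/mol.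

One further functional remains, on the basis set just used. Here the calculation arrives at a 26.4 kcal/mol barrier at ωB97X-D/def2-TZVP//B3LYP-D3(BJ)/def2-SVP in the gas phase, in electronic energy, above the separated molecules. Paired with it is a -0.5 kcal/mol reaction energy at ωB97X-D/def2-TZVP//B3LYP-D3(BJ)/def2-SVP in the gas phase, in electronic energy, between the separate, relaxed molecules of the two sides. In electronic energy in the gas phase, the change from B3LYP-D3(BJ)/def2-SVP to ωB97X-D/def2-TZVP//B3LYP-D3(BJ)/def2-SVP raises the barrier, counted from the separated molecules, by 7.3 kcal/mol.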